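`[H]/N=C1\C[C:6](=O)[N:4]1[CH3:8].[CH2:7]=[CH2:3]`

Six atoms make up the ring in which the bonds change at the saddle point: H8, C7, C3, C6, N4 and C8. Two of them, C7 and C3, belong to ethylene, `[CH2:7]=[CH2:3]`. The other four come from the lactam `[H]/N=C1\C[C:6](=O)[N:4]1[CH3:8]`, a four-membered ring whose nitrogen N4 carries a methyl group, C8 with its hydrogen H8, and is bonded to the carbonyl carbon C6.

Going round the ring, the changes read off the drawn structures. The bond C3-C6 forms, tying one end of ethylene to the carbonyl carbon. The bond C7-H8 forms at the other end of ethylene, which turns that end into a methyl group. To pay for this, C8-H8 breaks and C6-N4 breaks, so the four-membered ring opens. C3-C7 drops to a single bond, and C8-N4 rises to a double bond. The product is the open chain `[H]/N=C(\C[C:6](=O)[CH2:3][CH3:7])[N:4]=[CH2:8]`, an ethyl ketone with a methylene imine at N4.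

For somebody who plans reactions, the questions are plain ones. How high is the barrier for shifting a methyl hydrogen onto ethylene while an amide bond is cut in the same step? And how does the answer differ from one level to another?

The convention comes before any energy: barriers are counted from the separated molecules; unless something else is named they are given in electronic energy, in the gas phase, at B3LYP-D3(BJ)/def2-SVP. The saddle point and the minima on both sides were optimised at that level, and each other level is a single point on those structures.

For this step, the barrier in electronic energy above the separated molecules in the gas phase, always with the saddle point and the minima on both sides as optimised at B3LYP-D3(BJ)/def2-SVP, comes to 49.4 kcal/mol at B3LYP-D3(BJ)/def2-SVP, 56.2 kcal/mol at B3LYP/def2-SVP, 57.1 kcal/mol at M06-2X/def2-TZVP and 58.5 kcal/mol at ωB97M-V/def2-TZVP.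

Now the shifts against the geometry's own level, in the same order. With the same basis set, in electronic energy in the gas phase, the change from B3LYP-D3(BJ)/def2-SVP to B3LYP/def2-SVP//B3LYP-D3(BJ)/def2-SVP raises the barrier, counted from the separated molecules, by 6.8 kcal/mol. Next, in electronic energy in the gas phase, the change from B3LYP-D3(BJ)/def2-SVP to M06-2X/def2-TZVP//B3LYP-D3(BJ)/def2-SVP raises the barrier, counted from the separated molecules, by 7.8 kcal/mol. For the remaining level, in electronic energy in the gas phase, the change from B3LYP-D3(BJ)/def2-SVP to ωB97M-V/def2-TZVP//B3LYP-D3(BJ)/def2-SVP raises the barrier, counted from the separated molecules, by 9.2 kcal/mol.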